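The first thought on seeing `C[N:3]=[N+:1]=[N-:7].C[C:8]#[C:5]c1cccc(Cl)c1>>C[n:3]1[n:1][n:7][c:5](-c2cccc(Cl)c2)[c:8]1C` would be the price of bending two linear molecules toward a ring. As drawn, from left to right, this step is a 1,3-dipolar cycloaddition of an azide to an alkyne. We label the board: partner A is `C[N:3]=[N+:1]=[N-:7]`, which bears N1, N3 and N7, and partner B is `C[C:8]#[C:5]c1cccc(Cl)c1`, which bears C5 and C8. N3 carries a methyl group and N7 is the free end of the nitrogen chain. C8 carries a methyl group and C5 carries the chlorinated aryl ring. Two bonds form, N3-C8 and N7-C5, and the product is a ring of three nitrogens and two carbons.

The forecaster expected the barrier to be set mostly by that bending, with orbital interaction between the two pi systems paying part of it back. The forecaster reasoned that an internal triple bond would bend less easily than a terminal one and so push the barrier up. It thought partner A a plain dipole, and it thought the aryl ring on C5 only weakly polarizing. The barrier should then lie in the range expected of unactivated partners of this kind. For the geometry the forecaster expected the two forming bonds to differ. It reasoned that N7-C5 should be the longer distance, because the terminal nitrogen would approach the aryl-bearing C5 more tentatively. N3-C8 should be the more advanced bond and the shorter distance. The forecaster reasoned that a strongly exothermic closure with a barrier still to climb would put the saddle point in the middle region; it concluded that the transition state would be central.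

We now leave the forecast and go to the saddle point. The path runs in one stage, and the saddle point carries a single imaginary frequency of 388i cm-1. We take the methyl-bearing end of the alkyne: the optimised structure has an N3-C8 distance of 2.21 Å at the transition state. The forecast of 2.18 Å for N3-C8 is 0.03 Å shorter than the calculated value and counts as a hit. At the aryl-bearing end we read an N7-C5 distance of 2.21 Å. The forecast of 2.30 Å for N7-C5 is 0.09 Å longer than the calculated value and counts as a hit. For scale, the closed ring carries an N3-C8 distance of 1.36 Å at the product end of the path and an N7-C5 distance of 1.37 Å.

Next we ask what it costs to reach that geometry. What follows is electronic energy at ωB97M-V/def2-TZVP on geometries from B3LYP-D3(BJ)/def2-SVP in the gas phase, with each barrier counted from the complex of the two partners, wherever nothing else is named. We begin with the bending: the electronic distortion energy of partner B at B3LYP-D3(BJ)/def2-SVP in the gas phase, 11.5 kcal/mol, is smaller than that of partner A, 17.6 kcal/mol. Once bent, the two partners meet with an electronic interaction energy of -13.0 kcal/mol between the two distorted partners at the transition state at B3LYP-D3(BJ)/def2-SVP in the gas phase. Now the height of the climb. One set of structures, the saddle point and the minima on both sides as optimised at B3LYP-D3(BJ)/def2-SVP, gives a barrier in electronic energy above the complex of the two partners in the gas phase of 22.8 kcal/mol at B3LYP-D3(BJ)/def2-SVP, 25.7 kcal/mol at M06-2X/6-31G(d), 28.8 kcal/mol at M06-2X/def2-TZVP, 27.3 kcal/mol at ωB97X-D/6-311+G(d,p) and 26.5 kcal/mol at ωB97M-V/def2-TZVP. The blind forecast of 26.0 kcal/mol for the barrier in electronic energy above the complex of the two partners at ωB97M-V/def2-TZVP//B3LYP-D3(BJ)/def2-SVP in the gas phase lies 0.5 kcal/mol under the calculated value and counts as a hit. Past the saddle point the path ends with a reaction energy of -69.8 kcal/mol between the minima at the two ends of the path, in electronic energy at ωB97M-V/def2-TZVP//B3LYP-D3(BJ)/def2-SVP in the gas phase.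

To judge the look of the transition state we want bond orders and charges, and the charges are IAO charges and the bond orders are of Wiberg's kind, in the IAO basis, at B3LYP-D3(BJ)/def2-SVP. The partners themselves carry a net charge of 0.00 e on partner A at the transition state and a net charge of 0.00 e on partner B at the transition state. Within the partners we read an N3-N1 bond order of 1.46 at the transition state, an N1-N7 bond order of 2.12 and a C8-C5 bond order of 2.42. Between them we read an N3-C8 bond order of 0.26 and an N7-C5 bond order of 0.28. At the transition state, N7-C5 and N3-C8 are about equally far along, with a synchronicity of 0.99 at the transition state. Of the stretching of the two forming bonds in the imaginary mode, N3-C8 makes up 41%. The two forming bonds have made 21% of their change in bond order on average at the transition state. The blind forecast that the transition state would be central does not hold: the saddle point is early.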